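`[BH3-:5][NH3+:8].Fc1c(F)c(F)c([C:6](C2CC2)=[O:3])c(F)c1F`

Let us start with what is drawn on the board. Ammonia borane, `[BH3-:5][NH3+:8]`, carries H5 on boron B5 and H8 on nitrogen N8. The ketone has a carbonyl carbon C6, double-bonded to O3, and on C6 sit a cyclopropyl ring and an aryl ring. As the reaction is drawn, H5-C6 and H8-O3 form, B5-H5 and H8-N8 break, and C6-O3 drops to a single bond.

We change one thing, the aryl group on C6. In one member it is pentafluorophenyl, `[O:3]=[C:6](c1c(F)c(F)c(F)c(F)c1F)C1CC1`; in the other it is 4-fluorophenyl, `[O:3]=[C:6](c1ccc(F)cc1)C1CC1`. That group sits directly on C6, the atom where H5-C6 forms, and the cyclopropyl ring stays the same in both.

What should the extra fluorines do there? The forecaster pictured C6 taking on negative character as the hydride came in. The forecaster reasoned that five fluorines would pull electrons far more strongly than a single para fluorine. It argued that the carbonyl carbon would then be better able to accept the hydride. The forecaster judged that the proton transfer to O3 would be less sensitive to the ring. It expected the pentafluorophenyl member to have the lower barrier, and it guessed at the size of the gap too.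

Barriers are counted from the separated molecules; unless something else is named they are given in electronic energy, in the gas phase, at ωB97M-V/def2-TZVP//B3LYP-D3(BJ)/def2-SVP. Now the direction of the effect. The blind forecast that the pentafluorophenyl member would have the lower barrier holds: the barrier in electronic energy above the separated molecules at ωB97M-V/def2-TZVP//B3LYP-D3(BJ)/def2-SVP in the gas phase for the pentafluorophenyl member, 7.0 kcal/mol, is lower than that for the 4-fluorophenyl member, 8.9 kcal/mol. Then its size. The blind forecast of 3.0 kcal/mol for the gap by which the pentafluorophenyl member would lie below the other, both barriers taken in electronic energy above the separated molecules at ωB97M-V/def2-TZVP//B3LYP-D3(BJ)/def2-SVP in the gas phase, came out 1.1 kcal/mol too large, which counts as a hit. For the change we made on C6, the barrier in electronic energy above the separated molecules at ωB97M-V/def2-TZVP//B3LYP-D3(BJ)/def2-SVP in the gas phase of the pentafluorophenyl member lies 1.9 kcal/mol below that of the 4-fluorophenyl member.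

Now the two transition states, one bond at a time. By bond order is meant the Wiberg bond order in the IAO basis, at B3LYP-D3(BJ)/def2-SVP. The aryl group stands on C6. The bonds to ask about next are H5-C6 and B5-H5, the two that share the hydrogen arriving at that carbon. B5-H5 and H5-C6 are about equally far along at the transition state of the 4-fluorophenyl member, and B5-H5 and H5-C6 are about equally far along at the transition state of the pentafluorophenyl member.

We turn to the other hydrogen, H8, which passes from N8 to O3. H8-O3 and H8-N8 are about equally far along at the transition state of the 4-fluorophenyl member, and H8-O3 and H8-N8 are about equally far along at the transition state of the pentafluorophenyl member. Setting the two hydrogens against each other in the pentafluorophenyl member, at the transition state of the pentafluorophenyl member, B5-H5 is further along than H8-O3, and at the transition state of the pentafluorophenyl member, B5-H5 is further along than H8-N8.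

Side by side, the two members are about the same in the mean share of their change in bond order that the four forming and breaking bonds have made, the share of its change in bond order that H8-O3 has made, the share of its change in bond order that H5-C6 has made, the share of its change in bond order that H8-N8 has made, the share of its change in bond order that B5-H5 has made and the synchronicity, all at the transition state.

At the end of the step stand the alcohols `O[C@H](c1c(F)c(F)c(F)c(F)c1F)C1CC1` and `O[C@H](c1ccc(F)cc1)C1CC1`, each beside `BN`. For the energy of the whole step, the reaction energy in electronic energy between the separate, relaxed molecules of the two sides at ωB97M-V/def2-TZVP//B3LYP-D3(BJ)/def2-SVP in the gas phase for the pentafluorophenyl member, -21.3 kcal/mol, is lower than that for the 4-fluorophenyl member, -15.8 kcal/mol.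

Finally we look at the barriers from the level that gave the geometries. The barrier in electronic energy above the separated molecules at B3LYP-D3(BJ)/def2-SVP in the gas phase for the 4-fluorophenyl member, 3.7 kcal/mol, is higher than that for the pentafluorophenyl member, 0.9 kcal/mol.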